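`C[N:6]([CH2:3][CH:1]=[CH2:8])[C:5](OC(F)(F)F)=[CH2:7]>>C/[N:6]=[C:5](\OC(F)(F)F)[CH2:7][CH2:8][CH:1]=[CH2:3]`

`C[N:6]([CH2:3][CH:1]=[CH2:8])[C:5](c1ccccn1)=[CH2:7]>>C/[N:6]=[C:5](\c1ccccn1)[CH2:7][CH2:8][CH:1]=[CH2:3]`

As drawn, from left to right, either reaction is a Claisen-type [3,3]-sigmatropic rearrangement of an allyl vinyl or allyl aryl ether, sulfide or amine.

One group is changed between these two structures: the trifluoromethoxy member carries a trifluoromethoxy group on C5, bonded through its oxygen, and the 2-pyridyl member carries a 2-pyridyl ring there, bonded through the ring carbon next to the ring nitrogen. The rest of the drawing is the same in both. Each molecule is a tertiary amine. N6 carries a methyl group, an allyl group through C3, and a vinyl unit through C5. The allyl part runs from C3 through C1 to C8, with its double bond between C1 and C8. The vinyl unit has its double bond between C5 and C7, and C7 is a methylene end.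

In both reactions, the new bond C7-C8 forms and N6-C3 breaks. C5-N6 rises to a double bond, C7-C5 drops to a single bond, C3-C1 rises to a double bond and C1-C8 drops to a single bond. C5 neither gains nor loses a bond; it stands next to N6, which loses C3, and next to C7, which gains C8.

Both products are imines. N6, with its methyl group, is double-bonded to C5, which keeps the changed group and also carries a chain through C7 and C8 to C1, ending in a terminal double bond between C1 and C3.

Both levels are asked on one set of geometries, optimised at B3LYP-D3(BJ)/def2-SVP; the numbers compared are electronic energies in the gas phase; either member's barrier starts from the reactant at its lowest located minimum; gaps of 1.0 kcal/mol or less are left uncalled.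

The trifluoromethoxy member comes to a barrier of 32.4 kcal/mol at B3LYP-D3(BJ)/def2-SVP, the 2-pyridyl member to one of 34.1 kcal/mol, a gap of 1.7 kcal/mol with the trifluoromethoxy member as the lower.

At ωB97M-V/def2-TZVP the barrier is 35.8 kcal/mol for the trifluoromethoxy member and 38.5 kcal/mol for the 2-pyridyl member; between the two lies a gap of 2.7 kcal/mol, the trifluoromethoxy member being the lower.

The barriers move by +3.4 kcal/mol for the trifluoromethoxy member and by +4.4 kcal/mol for the 2-pyridyl member between B3LYP-D3(BJ)/def2-SVP and ωB97M-V/def2-TZVP; the gap, the 2-pyridyl member's barrier less the trifluoromethoxy member's, goes from +1.7 kcal/mol to +2.7 kcal/mol: a move of 1.0 kcal/mol.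

Taking the counted pairs of the class together, 1,459 pairs of 1,490 reactions, 6.2 kcal/mol is the median size of a barrier's move and 0.5 kcal/mol that of a gap's; eight of ten gaps move by 1.1 kcal/mol or less; among the 841 pairs with a called gap at B3LYP-D3(BJ)/def2-SVP the order is the same at ωB97M-V/def2-TZVP for 701, the other way round for 2 and too close to call for 138; this pair is one of those counted.

As for a further pair of this class, the gap at B3LYP-D3(BJ)/def2-SVP stands for the gap at ωB97M-V/def2-TZVP, give or take 1.1 kcal/mol in eight cases of ten; against a gap's 0.5 kcal/mol, a barrier's own median move is 6.2 kcal/mol: twice as much or more; how true either level is lies outside these numbers.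

Worked on this pair: a move of 1.0 kcal/mol, within the 1.1 kcal/mol that eight of ten keep; the trifluoromethoxy member has the lower barrier at B3LYP-D3(BJ)/def2-SVP and at ωB97M-V/def2-TZVP alike: the order holds.

How often such an estimate holds was counted on some computed cases of the class; for further cases it may hold less often.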